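Reacting atoms as drawn, straight off `[CH:2]#[N+:7][NH-:3].C[C:6]([N+](=O)[O-])=[CH2:5]>>C[C@:6]1([N+](=O)[O-])[CH:2]=[N:7][NH:3][CH2:5]1`. In `[CH:2]#[N+:7][NH-:3]` the chain runs C2, N7, N3: C2 carries one hydrogen, N3 carries one hydrogen, and N7 in the middle carries neither a hydrogen nor a group. In `C[C:6]([N+](=O)[O-])=[CH2:5]` the two alkene carbons differ sharply: C5 is a bare methylene end, while C6 bears a nitro group and a methyl group on the same carbon.

The step drawn here, read from left to right, is a 1,3-dipolar cycloaddition of a nitrile imine to an alkene.

Charges next, for my own bookkeeping. N7 has a formal plus and N3 a formal minus, with C2 tied to N7 by a triple bond. The nitro group has its own pair of formal charges on atoms that carry no labels, and those stay as they are on both sides of the arrow. The methyl group and the nitro group are bystanders in the drawing: neither gains nor loses a bond, and both end up on C6 in the product.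

Now the bonds. C2-C6 forms, joining the hydrogen-bearing end of the chain to the substituted alkene carbon. N3-C5 forms, joining the other end of the chain to the methylene end. Keep that pairing straight, because the drawing fixes it: the nitro carbon goes to carbon, the methylene carbon goes to nitrogen. C2-N7 drops to a double bond, and C6-C5 drops to a single bond. N7-N3 is drawn as a single line on both sides, so the drawing alone says nothing about it.

The product `C[C@:6]1([N+](=O)[O-])[CH:2]=[N:7][NH:3][CH2:5]1` is a closed ring through C6, C2, N7, N3 and C5, with the formal charges on N7 and N3 gone. C2 keeps its hydrogen and N3 keeps its hydrogen, so the ring has an N-H bond at N3 and a carbon-nitrogen double bond at C2. C6 now has four different neighbours and is drawn with a defined configuration. C5 is a ring methylene bonded to N3 and C6.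

At the saddle point the reacting atoms form a ring of five atoms: C2, N7, N3, C5 and C6.

Counted from the complex of the two partners, the energies are electronic, at B3LYP-D3(BJ)/def2-SVP in the gas phase; how far a bond has come is measured by the share made of its change in Wiberg bond order from end to end of the path.

The step has a barrier of 9.5 kcal/mol and a reaction energy of -53.3 kcal/mol.

At the saddle point C2-C6 measures 2.37 Å (bond order 0.22) and N3-C5 measures 2.25 Å (bond order 0.29).

At the saddle point the two forming bonds have come 26% of their way on the mean; its class, 273 steps computed alike, has a median of 23%, with eight of ten from 19% to 26%: this step lies at the upper edge of that span.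

These steps split at their median reaction energy, -56.0 kcal/mol: the more downhill half has its saddle points at a median of 22%, the other half at 25%: in this class the bonds have come less far at the saddle points of the more downhill steps; this step is of the less downhill half.

Three classes computed alike, in the order of their median reaction energies, each with that median and with the median of how far the bonds have come at its saddle points: this step's own class, 273 steps: -56.0 kcal/mol, 23%; 251 steps of the kind a [2+2] cycloaddition of two ketenes to a 4-alkylidene beta-lactone (the diketene type): -30.8 kcal/mol, 33%; 42 steps of the kind a Chugaev elimination: +2.6 kcal/mol, 45%.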